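`CS[C:1]([O:6][CH2:8][C:7](C(C)C)=[CH2:9])=[S:3]`

Can you walk me through what happens to the bonds in this compound, and in what sequence?

Gladly, and we begin with the ring of atoms in which the bonds change: S3, C1, O6, C8, C7 and C9, six atoms in all. Here is the reaction as drawn, with those labels on the atoms: `CS[C:1]([O:6][CH2:8][C:7](C(C)C)=[CH2:9])=[S:3]>>CS[C:1](=[O:6])[S:3][CH2:9][C:7](C(C)C)=[CH2:8]`. On the left, C1 carries a double bond to S3 and a single bond to O6, and it also holds a second sulfur that bears a methyl group. O6 is joined to C8, C8 to C7, and C7 carries a double bond to C9 along with an isopropyl group. The ring is open between S3 and C9 on this side, and the gap between those two atoms is the place to watch. On the right, S3 is bonded to C9, C1 has its double bond to O6, and the double bond in the chain now runs between C7 and C8.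

As drawn, from left to right, this step is a concerted [3,3] rearrangement of an O-allylic thiono compound to the S-allylic thiolo compound.

Read from the drawing, S3-C9 forms and O6-C8 breaks. Around them, C1-O6 rises to a double bond, S3-C1 drops to a single bond, C8-C7 rises to a double bond and C7-C9 drops to a single bond. The drawing stops there, and two things remain open: where the transition state lies, and how the two bonds share out their change.

For the numbers that come next, energies are given in electronic energy at B3LYP-D3(BJ)/def2-SVP in the gas phase, unless something else is named, and a barrier is counted from the minimum at the reactant end of the path. The bond orders are of Wiberg's kind, in the IAO basis and the charges are IAO charges.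

Now look at S3-C9 and O6-C8 in the calculation: at 26% of the stretch of the path in which the bonds change the electronic energy at B3LYP-D3(BJ)/def2-SVP in the gas phase is 24.3 kcal/mol above the minimum at the reactant end of the path, with S3-C9 at 2.69 Å (bond order 0.17), O6-C8 at 1.83 Å (0.53).

Where does the transition state lie? The transition state comes at 35% of the stretch of the path in which the bonds change. For the climb to it the calculation finds a barrier in electronic energy above the minimum at the reactant end of the path at B3LYP-D3(BJ)/def2-SVP in the gas phase that comes to 25.4 kcal/mol. Beside it stands a barrier in electronic energy above the minimum at the reactant end of the path at ωB97M-V/def2-TZVP//B3LYP-D3(BJ)/def2-SVP in the gas phase that comes to 30.6 kcal/mol. At that saddle point the six atoms S3, C1, O6, C8, C7 and C9 lie roughly as in the boat form of cyclohexane.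

How far have the bond changes come at that point? Judged by how far the bond changes have come at the transition state, 42% on average (under 40% early, over 60% late), the transition state is central; the per cent of the stretch says where it lies on the way, which is another measure. Which of the two bonds has come further there? At the transition state, S3-C9 is less advanced than O6-C8.

Do the two bonds change together or one after the other? Along the path O6-C8 changes before S3-C9. Bond by bond, O6-C8 reaches half of its change at 31% of the stretch of the path in which the bonds change, and S3-C9 reaches half of its change at 52% of that stretch. Along the path the bonds change in one stage.

Turn once more to S3-C9 and O6-C8: at 99% of the stretch of the path in which the bonds change the electronic energy at B3LYP-D3(BJ)/def2-SVP in the gas phase is 6.6 kcal/mol above the minimum at the reactant end of the path, with S3-C9 at 1.96 Å (bond order 0.89), O6-C8 at 2.56 Å (0.02). At 99% of that stretch the path is not yet at its end: the energy there lies 17.2 kcal/mol above the minimum at the product end of the path. The calculation gives a reaction energy in electronic energy between the minima at the two ends of the path at B3LYP-D3(BJ)/def2-SVP in the gas phase that comes to -10.6 kcal/mol.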